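Groups at the reacting atoms as drawn, in `[O:7]=[CH2:8].C[CH2:3][CH:4](CN)[OH:5]>>NC[CH:4]=[O:5].C[CH2:3][CH2:8][OH:7]`: C4 carries the hydroxyl group O5-H5, one hydrogen and an aminomethyl group, its neighbour C3 is a methylene with a methyl group on it, and C8 is a carbonyl carbon with two hydrogens. In this step a carbon-carbon bond forms, a hydrogen-oxygen bond forms, a carbon-carbon bond breaks, a hydrogen-oxygen bond breaks, a carbon-oxygen single bond becomes a double bond and a carbon-oxygen double bond becomes a single bond; the steps of its class, steps that start from two molecules, taken from a public data set and computed anew, all share this pattern of bonds between the same elements. For the class it counts which bonds change and which of them share an atom, nothing else in the molecules; no member has more than 10 non-hydrogen atoms. `[CH2:8]=[O:7]` is formaldehyde, with C8 doubly bonded to O7. `C[CH2:3][CH:4]([OH:5])CN` is an amino alcohol on a four-carbon chain, with the amino group on the terminal carbon next to C4. The ethyl group on C4 changes partners: C3-C4 breaks and C8-C3 forms, handing C3 and its methyl group over to C8. On the oxygen side, H5-O5 breaks and O7-H5 forms in the same step, with H5 passing from O5 to O7. C4-O5 rises to a double bond and C8-O7 drops to a single bond. At the saddle point, C3, C4, O5, H5, O7 and C8 form a ring of six atoms. New in `NC[CH:4]=[O:5]`, aminoacetaldehyde, is the aldehyde group: C4 bears O5 as its carbonyl oxygen, one hydrogen and the aminomethyl group. New in `C[CH2:3][CH2:8][OH:7]`, propanol, is the C8-C3 link: C8 bears two hydrogens and the hydroxyl group O7-H5. Gas phase, electronic energies, barriers from the separated molecules; the geometries come from B3LYP-D3(BJ)/def2-SVP. Between B3LYP/def2-SVP and B3LYP-D3(BJ)/def2-SVP this step's barrier moves by -6.6 kcal/mol: from 64.8 kcal/mol to 58.2 kcal/mol. That move has a median of -6.4 kcal/mol in its class (119 steps computed alike) and runs from -8.1 kcal/mol to -5.0 kcal/mol in eight of ten: this step lies inside that span. What carries over to a next step computed alike is the barrier at B3LYP/def2-SVP plus the class's median, with an allowance of 1.7 kcal/mol, as an estimate of the barrier at B3LYP-D3(BJ)/def2-SVP: in the class itself that held for eight of ten or more of the steps. For this step the sum of 64.8 kcal/mol and the median is 58.4 kcal/mol; the barrier at B3LYP-D3(BJ)/def2-SVP is 58.2 kcal/mol, 0.2 kcal/mol away, within the allowance; without the median the distance is 6.6 kcal/mol. This step is itself among the 119 steps counted.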